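How high is the barrier of this step, and from where is it counted?

Let us begin with the step as drawn: `N#CC[N:8]=[N+:4]=[N-:9].COC[CH:1]=[C:6](C)C>>COC[C@H:1]1[N:8](CC#N)[N:4]=[N:9][C:6]1(C)C`. In the azide, N4 stands between N8 and N9, and N8 carries the cyanomethyl group. In the alkene, C1 carries one hydrogen and the methoxymethyl group, and the other end, C6, carries two methyl groups. N8-C1 and N9-C6 are the new bonds. The product is drawn with a five-membered ring.

As drawn, from left to right, this step is a 1,3-dipolar cycloaddition of an azide to an alkene.

The forecaster reasoned that the cyanomethyl group should help only slightly. It reasoned that the substitution on the alkene gave no strong electronic activation. The forecaster thought the two methyl groups on C6 would raise the barrier. It expected the bending of the azide and the pyramidalising of both alkene carbons to be costly. For the reaction energy, the forecaster reasoned that trading two pi bonds for two sigma bonds should release energy. It expected the weak nitrogen-nitrogen single bond and the quaternary carbon beside nitrogen to give back part of that gain. It concluded that the step should end below the reactants by a moderate amount.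

Now for the numbers. Energies are given in electronic energy at ωB97M-V/def2-TZVP//B3LYP-D3(BJ)/def2-SVP in the gas phase and a barrier is counted from the separated molecules, unless something else is named.

The calculation arrives at a barrier that comes to 14.7 kcal/mol in electronic energy above the separated molecules at ωB97M-V/def2-TZVP//B3LYP-D3(BJ)/def2-SVP in the gas phase. The blind forecast of 27.0 kcal/mol for the barrier in electronic energy above the separated molecules at ωB97M-V/def2-TZVP//B3LYP-D3(BJ)/def2-SVP in the gas phase came out 12.3 kcal/mol too high.

Next, take the starting point of the count. A second zero is the complex that the two partners form, which yields a barrier that comes to 24.1 kcal/mol in electronic energy above the complex of the two partners at ωB97M-V/def2-TZVP//B3LYP-D3(BJ)/def2-SVP in the gas phase. For the two zeros side by side, counted from the complex of the two partners the barrier in electronic energy at B3LYP-D3(BJ)/def2-SVP in the gas phase is 12.4 kcal/mol higher than counted from the separated molecules. The depth of the complex is no sharp number here: in a double-zeta basis close partners borrow each other's basis functions, and that lowers both the complex and the transition state by a few kcal/mol against the separated molecules.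

Now keep the structures and change the method alone. One set of structures, the saddle point and the minima on both sides as optimised at B3LYP-D3(BJ)/def2-SVP, gives a barrier in electronic energy above the separated molecules in the gas phase of 7.4 kcal/mol at B3LYP-D3(BJ)/def2-SVP, 16.6 kcal/mol at B3LYP/6-31G(d), 11.2 kcal/mol at M06-2X/6-31G(d) and 14.7 kcal/mol at ωB97M-V/def2-TZVP. For the first comparison, going from B3LYP-D3(BJ)/def2-SVP to B3LYP/6-31G(d)//B3LYP-D3(BJ)/def2-SVP, in electronic energy in the gas phase, raises the barrier, counted from the separated molecules, by 9.2 kcal/mol. For the second, going from B3LYP-D3(BJ)/def2-SVP to M06-2X/6-31G(d)//B3LYP-D3(BJ)/def2-SVP, in electronic energy in the gas phase, raises the barrier, counted from the separated molecules, by 3.8 kcal/mol.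

Finally, see where the step leads. The path ends with a -28.8 kcal/mol reaction energy in electronic energy between the minima at the two ends of the path at ωB97M-V/def2-TZVP//B3LYP-D3(BJ)/def2-SVP in the gas phase. Beside it stands a -23.2 kcal/mol reaction energy in electronic energy between the minima at the two ends of the path at B3LYP-D3(BJ)/def2-SVP in the gas phase. The two sides have a -38.0 kcal/mol reaction energy in electronic energy between the separate, relaxed molecules of the two sides at ωB97M-V/def2-TZVP//B3LYP-D3(BJ)/def2-SVP in the gas phase. The blind forecast of -20.0 kcal/mol for the reaction energy in electronic energy between the separate, relaxed molecules of the two sides at ωB97M-V/def2-TZVP//B3LYP-D3(BJ)/def2-SVP in the gas phase came out 18.0 kcal/mol too high.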